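`Fc1ccccc1[CH2:1][C:6][Cl:3]`

A fluorinated benzene ring sits on C1 and the chlorine Cl3 sits on C6, the two reacting carbons of the step `Fc1ccccc1[CH2:1][C:6][Cl:3]>>Fc1ccccc1/[CH:1]=[CH:6]\[Cl:3]`. As drawn, from left to right, this step is a 1,2-shift of hydrogen in a singlet carbene.

What is the molecule on the left? The ring is bonded to C1, a methylene carbon with two hydrogens, one of them H1. C6, joined to C1, is the carbene carbon: as drawn it has two bonds, one to C1 and one to Cl3, and carries no hydrogen. Fluorine stands on the ring carbon next to the one that bears C1.

What is the molecule on the right? It is a chloroalkene in which C1 and C6 are linked by a double bond. C1 bears the ring and one hydrogen; C6 bears Cl3 and the former H1. As drawn, the ring and Cl3 stand on the same side of that double bond.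

Which bonds differ between the two sides? H1 passes from C1 to C6. One bond to hydrogen is new on the product side: H1-C6 forms. One is gone: H1-C1 breaks. C1-C6 rises to a double bond.

The energies are electronic, in the gas phase; by reaction energy is meant the difference between the reactant and the product, each at its lowest located minimum; both levels are run on one set of geometries, from B3LYP-D3(BJ)/def2-SVP.

From B3LYP-D3(BJ)/def2-SVP to ωB97M-V/def2-TZVP this step's reaction energy goes from -63.7 kcal/mol to -58.2 kcal/mol, a shift of +5.5 kcal/mol.

Among the 117 steps counted for this class, the shift has its median at +3.7 kcal/mol; +2.6 kcal/mol to +5.4 kcal/mol holds eight of ten; this step, one of those counted, lies over that span.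

With a further step of this class in hand, add 3.7 kcal/mol to the value at B3LYP-D3(BJ)/def2-SVP, and the result estimates that step's reaction energy at ωB97M-V/def2-TZVP, give or take 1.7 kcal/mol (how far that span reaches from its median); the margin tells how well the one level can stand in for the other in this class, not how accurate either is.

This step by the rule: -63.7 kcal/mol plus 3.7 kcal/mol comes to -60.0 kcal/mol; the calculation at ωB97M-V/def2-TZVP has -58.2 kcal/mol; the difference, 1.8 kcal/mol, is outside the margin.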